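`C[C:7]#[N+:6][CH2-:8].C[C:1]#[C:2]c1cccc(C(F)(F)F)c1`

Two bonds have to be made here, C7-C1 and C8-C2, and you can find both in the labelled reaction: `C[C:7]#[N+:6][CH2-:8].C[C:1]#[C:2]c1cccc(C(F)(F)F)c1>>C[C:7]1=[N:6][CH2:8][C:2](c2cccc(C(F)(F)F)c2)=[C:1]1C`. As drawn, from left to right, this step is a 1,3-dipolar cycloaddition of a nitrile ylide to an alkyne. Start with the ylide, `[CH2-:8][N+:6]#[C:7]C`. What does it carry? A methyl group sits on C7, a triple bond joins C7 to N6, and N6 bears the formal positive charge; N6 is joined in turn to C8, a methylene end with the formal negative charge. Now the alkyne, `C[C:1]#[C:2]c1cccc(C(F)(F)F)c1`: C1 bears a methyl group, and C2 bears a phenyl ring with a trifluoromethyl group meta to the alkyne. Read the labels across the two molecules: the methyl-bearing C7 meets the methyl-bearing C1, and the methylene end C8 meets the aryl-bearing C2. And what has to be broken? No bond comes apart in the drawing: C1-C2 drops to a double bond, and the carbon-nitrogen triple bond of the ylide becomes a double bond. What is new in `C[C:7]1=[N:6][CH2:8][C:2](c2cccc(C(F)(F)F)c2)=[C:1]1C`? The two new bonds close a five-membered ring of C7, N6, C8, C2 and C1. In that ring C8 is a methylene carbon between N6 and C2, and the formal charges of the ylide are gone.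

Both barriers are electronic energies in the gas phase, counted from the complex of the two partners, on geometries from B3LYP-D3(BJ)/def2-SVP. Between B3LYP-D3(BJ)/def2-SVP and B3LYP-D3(BJ)/def2-TZVP this step's barrier moves by +0.1 kcal/mol: from 11.2 kcal/mol to 11.3 kcal/mol. Computed alike, 61 steps of its class show a median move of +0.4 kcal/mol; eight of ten of those steps lie between -0.1 kcal/mol and +0.6 kcal/mol: this step lies inside that span. The class's median move, +0.4 kcal/mol, is slight, and the allowance is what counts; take what B3LYP-D3(BJ)/def2-SVP gives for the barrier of a next step computed alike, add the class's median, and the result estimates the B3LYP-D3(BJ)/def2-TZVP barrier within an allowance of 0.5 kcal/mol: in eight of ten cases or more a counted step stayed within the allowance. This step's own barriers, 11.2 kcal/mol at B3LYP-D3(BJ)/def2-SVP and 11.3 kcal/mol at B3LYP-D3(BJ)/def2-TZVP, differ by 0.1 kcal/mol; counting the median in, the sum is 11.6 kcal/mol, the distance 0.3 kcal/mol: within the allowance; on this step the median added makes the miss larger, not smaller. This step belongs to the 61 steps counted.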